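`C[S@@:9](=O)[O:2][CH2:4][C:5](C1CC1)=[CH2:7]`

Bonds at stake, for my notes: C7-S9 and C4-O2, in `C[S@@:9](=O)[O:2][CH2:4][C:5](C1CC1)=[CH2:7]>>C[S@:9](=O)([CH2:7][C:5](C1CC1)=[CH2:4])=[O:2]`. As drawn, from left to right, this step is a [2,3] rearrangement of an allyl sulfinate to an allyl sulfone.

Left side: `[CH2:7]=[C:5]([CH2:4][O:2][S@@:9](C)=O)C1CC1`, the sulfinate. S9 carries a methyl group, an unlabelled doubly bonded oxygen and the singly bonded O2, and it is drawn with a defined configuration. From O2 the chain runs to C4, a methylene carbon, and on to C5. C5 holds a cyclopropyl group, a ring of three carbons, and its double bond goes to C7, the methylene end of the alkene.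

Right side: `[CH2:4]=[C:5]([CH2:7][S:9](C)(=O)=[O:2])C1CC1`, the sulfone. S9 is bonded to a methyl group, to two doubly bonded oxygens, one of them O2, and to C7. C7 is now a methylene carbon between S9 and C5, and C4 is the methylene end of the alkene.

Bond by bond: C7-S9 is new on the product side, and C4-O2 is gone. C5-C4 rises to a double bond, C7-C5 drops to a single bond, and O2-S9 rises to a double bond. The reacting atoms S9, O2, C4, C5 and C7 form a ring of five atoms at the transition state.

A reaction energy is the difference between the reactant and the product, each at its lowest located minimum; all energies are electronic energies in the gas phase; one set of geometries, optimised at B3LYP-D3(BJ)/def2-SVP, serves both levels. This step's reaction energy is 2.5 kcal/mol at B3LYP-D3(BJ)/def2-SVP and -12.8 kcal/mol at ωB97M-V/def2-TZVP: the reaction energy shifts by -15.3 kcal/mol; the reaction energy's sign turns between the two levels. Over 97 counted steps of this class, the same change of level shifts the reaction energy by -14.6 kcal/mol in the median, by -15.5 kcal/mol to -13.5 kcal/mol in eight of ten; this step is among those counted and lies inside that span. For a further step of this class, its reaction energy at B3LYP-D3(BJ)/def2-SVP less 14.6 kcal/mol stands for the one at ωB97M-V/def2-TZVP, give or take 1.1 kcal/mol (how far that span reaches from its median); the margin is on the shift between the two levels alone, not on how accurate either level is. Worked on this step, 2.5 kcal/mol less 14.6 kcal/mol makes -12.1 kcal/mol; the value computed at ωB97M-V/def2-TZVP is -12.8 kcal/mol, a gap of 0.7 kcal/mol, inside the margin.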